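We start at the whiteboard with the ring of five atoms in which the bonds change, and we write the step as drawn beneath it: `[CH:8]#[N+:9][NH-:5].COC(=O)C[C:2](C)=[CH2:3]>>COC(=O)C[C@:2]1(C)[NH:5][N:9]=[CH:8][CH2:3]1`. Going round the ring, we meet C8, N9 and N5, the three atoms of `[CH:8]#[N+:9][NH-:5]`, then C2 and C3, the alkene carbons of `[CH2:3]=[C:2](C)CC(=O)OC`. C3 is a methylene end, and C2 carries a methyl group and the chain that ends in the ester group. Two bonds form, C8-C3 and N5-C2, while C3-C2 drops to a single bond and C8-N9 drops from a triple to a double bond.

As drawn, from left to right, this step is a 1,3-dipolar cycloaddition of a nitrile imine to an alkene.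

So we put two questions on the board. How high is the barrier of this step? And which number do we mean when one saddle point can be quoted in several ways?

Here the level is ωB97M-V/def2-TZVP//B3LYP-D3(BJ)/def2-SVP in the gas phase, energies are told in electronic energy and a barrier is measured from the separated molecules, save where something else is named. Our starting figure for this saddle point is a barrier that comes to 7.3 kcal/mol in electronic energy above the separated molecules at ωB97M-V/def2-TZVP//B3LYP-D3(BJ)/def2-SVP in the gas phase.

Now we walk along the kinds of energy. Zero-point energy is the vibrational energy that a molecule keeps even at absolute zero. With that term included, we write down a barrier that comes to 8.7 kcal/mol in electronic energy with zero-point energy above the separated molecules at ωB97M-V/def2-TZVP//B3LYP-D3(BJ)/def2-SVP in the gas phase. The barrier, counted from the separated molecules, rises by 1.4 kcal/mol when electronic energy with zero-point energy takes the place of electronic energy at B3LYP-D3(BJ)/def2-SVP in the gas phase.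

Enthalpy comes next, and here we have a barrier that comes to 7.9 kcal/mol in enthalpy above the separated molecules at ωB97M-V/def2-TZVP//B3LYP-D3(BJ)/def2-SVP in the gas phase. The barrier, counted from the separated molecules, moves by 0.6 kcal/mol when enthalpy takes the place of electronic energy at B3LYP-D3(BJ)/def2-SVP in the gas phase: the two values count as about the same.

Then we turn to free energy, and the harmonic treatment gives us a barrier that comes to 21.4 kcal/mol in free energy (harmonic, 1 atm) above the separated molecules at ωB97M-V/def2-TZVP//B3LYP-D3(BJ)/def2-SVP in the gas phase. The barrier, counted from the separated molecules, rises by 14.1 kcal/mol when free energy (harmonic, 1 atm) takes the place of electronic energy at B3LYP-D3(BJ)/def2-SVP in the gas phase. With the low modes treated after Grimme, we reach a barrier that comes to 21.1 kcal/mol in free energy (low modes after Grimme, 1 atm) above the separated molecules at ωB97M-V/def2-TZVP//B3LYP-D3(BJ)/def2-SVP in the gas phase. The barrier, counted from the separated molecules, rises by 13.8 kcal/mol when free energy (low modes after Grimme, 1 atm) takes the place of electronic energy at B3LYP-D3(BJ)/def2-SVP in the gas phase.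

The standard state is the next switch on the board. The harmonic treatment now brings us to a barrier that comes to 19.5 kcal/mol in free energy (harmonic, 1 M) above the separated molecules at ωB97M-V/def2-TZVP//B3LYP-D3(BJ)/def2-SVP in the gas phase. The barrier, counted from the separated molecules, rises by 12.2 kcal/mol when free energy (harmonic, 1 M) takes the place of electronic energy at B3LYP-D3(BJ)/def2-SVP in the gas phase. With the Grimme treatment of the low modes, we arrive at a barrier that comes to 19.2 kcal/mol in free energy (low modes after Grimme, 1 M) above the separated molecules at ωB97M-V/def2-TZVP//B3LYP-D3(BJ)/def2-SVP in the gas phase. The barrier, counted from the separated molecules, rises by 11.9 kcal/mol when free energy (low modes after Grimme, 1 M) takes the place of electronic energy at B3LYP-D3(BJ)/def2-SVP in the gas phase.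

Now we keep the structures and change the level. With the saddle point and the minima on both sides kept as optimised at B3LYP-D3(BJ)/def2-SVP, the barrier in electronic energy above the separated molecules in the gas phase comes to 2.9 kcal/mol at B3LYP-D3(BJ)/def2-SVP, 2.3 kcal/mol at B3LYP-D3(BJ)/6-31G(d), 2.7 kcal/mol at PBE0-D3(BJ)/def2-SVP, 6.0 kcal/mol at ωB97X-D/def2-SVP and 7.3 kcal/mol at ωB97M-V/def2-TZVP. Taking the levels in turn, set against B3LYP-D3(BJ)/def2-SVP, B3LYP-D3(BJ)/6-31G(d)//B3LYP-D3(BJ)/def2-SVP moves the barrier, counted from the separated molecules, by 0.6 kcal/mol: the two values count as about the same; both barriers are in electronic energy in the gas phase. Set against B3LYP-D3(BJ)/def2-SVP, PBE0-D3(BJ)/def2-SVP//B3LYP-D3(BJ)/def2-SVP moves the barrier, counted from the separated molecules, by 0.2 kcal/mol: the two values count as about the same; both barriers are in electronic energy in the gas phase. Set against B3LYP-D3(BJ)/def2-SVP, ωB97X-D/def2-SVP//B3LYP-D3(BJ)/def2-SVP raises the barrier, counted from the separated molecules, by 3.1 kcal/mol; both barriers are in electronic energy in the gas phase.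

Where does the step lead? We arrive at the ring `COC(=O)C[C@@]1(C)CC=NN1`. The step shows a reaction energy that comes to -56.2 kcal/mol in electronic energy between the minima at the two ends of the path at B3LYP-D3(BJ)/def2-SVP in the gas phase. It also shows a reaction energy that comes to -64.7 kcal/mol in electronic energy between the minima at the two ends of the path at ωB97M-V/def2-TZVP//B3LYP-D3(BJ)/def2-SVP in the gas phase.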